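How high is the barrier of one reaction step at each of several levels of theory, and what separates each level from the level at which the geometries were optimised?

The ring of atoms in which the bonds change belongs to the saddle point of `C/[C:6](CC#N)=[S+:3]\[O-:1].FC(F)(F)[C:5]#[C:9]C(F)(F)F>>C[C@@:6]1(CC#N)[S:3][O:1][C:9](C(F)(F)F)=[C:5]1C(F)(F)F`: five reacting atoms, C6, S3, O1, C9 and C5. As drawn, from left to right, this step is a 1,3-dipolar cycloaddition of a sulfine (a thiocarbonyl oxide) to an alkyne. C6 carries the methyl and the cyanomethyl group and is double-bonded to S3, which bears the positive formal charge, and O1 on S3 bears the negative one. C5 and C9 each carry a trifluoromethyl group. C6-C5 forms and O1-C9 forms, while C6-S3 drops to a single bond and C5-C9 drops to a double bond.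

The saddle point and the minima on both sides were optimised at B3LYP-D3(BJ)/def2-SVP, and every other level here is a single point on those geometries. What barrier does each level give for this step? What reaction energy? Energies are given in electronic energy at B3LYP-D3(BJ)/def2-SVP in the gas phase, unless something else is named, and a barrier is counted from the separated molecules.

The level of the optimisation itself gives a barrier of 6.8 kcal/mol in electronic energy above the separated molecules at B3LYP-D3(BJ)/def2-SVP in the gas phase. The first single point keeps the basis set of the optimisation and gives a barrier of 16.4 kcal/mol in electronic energy above the separated molecules at B3LYP/def2-SVP//B3LYP-D3(BJ)/def2-SVP in the gas phase. In the second, the basis set alone is changed, and the step has a barrier of 6.8 kcal/mol in electronic energy above the separated molecules at B3LYP-D3(BJ)/6-31G(d)//B3LYP-D3(BJ)/def2-SVP in the gas phase. Another functional on that basis set gives a barrier of 9.1 kcal/mol in electronic energy above the separated molecules at M06-2X/6-31G(d)//B3LYP-D3(BJ)/def2-SVP in the gas phase. With the basis set of the optimisation once more, a further functional gives a barrier of 6.8 kcal/mol in electronic energy above the separated molecules at PBE0-D3(BJ)/def2-SVP//B3LYP-D3(BJ)/def2-SVP in the gas phase. The last level differs in both functional and basis set, and the calculation arrives at a barrier of 21.3 kcal/mol in electronic energy above the separated molecules at ωB97X-D/def2-TZVP//B3LYP-D3(BJ)/def2-SVP in the gas phase.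

Now the reaction energies, level by level in the same order. The level of the optimisation gives a reaction energy of -66.9 kcal/mol in electronic energy between the separate, relaxed molecules of the two sides at B3LYP-D3(BJ)/def2-SVP in the gas phase, and the first single point gives a reaction energy of -56.5 kcal/mol in electronic energy between the separate, relaxed molecules of the two sides at B3LYP/def2-SVP//B3LYP-D3(BJ)/def2-SVP in the gas phase. The next two levels give a reaction energy of -65.6 kcal/mol in electronic energy between the separate, relaxed molecules of the two sides at B3LYP-D3(BJ)/6-31G(d)//B3LYP-D3(BJ)/def2-SVP in the gas phase and a reaction energy of -72.6 kcal/mol in electronic energy between the separate, relaxed molecules of the two sides at M06-2X/6-31G(d)//B3LYP-D3(BJ)/def2-SVP in the gas phase. The final two give a reaction energy of -73.4 kcal/mol in electronic energy between the separate, relaxed molecules of the two sides at PBE0-D3(BJ)/def2-SVP//B3LYP-D3(BJ)/def2-SVP in the gas phase and a reaction energy of -50.6 kcal/mol in electronic energy between the separate, relaxed molecules of the two sides at ωB97X-D/def2-TZVP//B3LYP-D3(BJ)/def2-SVP in the gas phase.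

What, then, is the shift of each barrier from the level of the optimisation? Taking the levels in the same order, set against B3LYP-D3(BJ)/def2-SVP, B3LYP/def2-SVP//B3LYP-D3(BJ)/def2-SVP raises the barrier, counted from the separated molecules, by 9.6 kcal/mol, both in electronic energy in the gas phase. For the second single point, set against B3LYP-D3(BJ)/def2-SVP, B3LYP-D3(BJ)/6-31G(d)//B3LYP-D3(BJ)/def2-SVP moves the barrier, counted from the separated molecules, by 0.0 kcal/mol, which counts as about the same, both in electronic energy in the gas phase. For the third, set against B3LYP-D3(BJ)/def2-SVP, M06-2X/6-31G(d)//B3LYP-D3(BJ)/def2-SVP raises the barrier, counted from the separated molecules, by 2.2 kcal/mol, both in electronic energy in the gas phase. For the fourth, set against B3LYP-D3(BJ)/def2-SVP, PBE0-D3(BJ)/def2-SVP//B3LYP-D3(BJ)/def2-SVP moves the barrier, counted from the separated molecules, by 0.1 kcal/mol, which counts as about the same, both in electronic energy in the gas phase. For the last, set against B3LYP-D3(BJ)/def2-SVP, ωB97X-D/def2-TZVP//B3LYP-D3(BJ)/def2-SVP raises the barrier, counted from the separated molecules, by 14.5 kcal/mol, both in electronic energy in the gas phase.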